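`[BH3-:8][NH3+:3].C[C:4](C)=[N:7]CC#N>>[BH2:8][NH2:3].C[CH:4](C)[NH:7]CC#N`

`[BH3-:8][NH3+:3].COC(=O)C[N:7]=[C:4](C)C>>[BH2:8][NH2:3].COC(=O)C[NH:7][CH:4](C)C`

Taken from left to right as drawn, each of the two reactions is a transfer of two hydrogens from an amine borane to an imine.

The single change between the two reactions is the group on N7: cyanomethyl in the cyanomethyl member, (methoxycarbonyl)methyl in the (methoxycarbonyl)methyl member. On the left-hand side of each reaction stand the amine borane, with H8 on B8 and H3 on N3, and the imine, whose C4 and N7 are joined by a double bond. On the right-hand side stand two neutral molecules. One holds B8 and N3, with H8 and H3 gone and with the formal charges of the left-hand side gone as well. The other is the amine, in which C4 carries the former H8 and N7 carries the former H3. In both members the new bonds are H8-C4 and H3-N7, H3-N3 and B8-H8 are lost, and C4-N7 drops to a single bond. The varied group stands on N7 on both sides, directly on an atom whose bonds change, and it is attached there by its methylene carbon. The cyano group of the one member and the ester group of the other stand on that methylene carbon, away from the atoms whose bonds change.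

Only the medium changes; the reaction energies stay electronic and at B3LYP-D3(BJ)/def2-SVP; reaction energies are ranked with their signs, the more negative being the lower, and not ranked at 1.0 kcal/mol or less apart; the four numbers rest on the structures optimised in the gas phase; one definition serves both members: right-hand side less left-hand side, taken between the separate, relaxed molecules of the two sides. The cyanomethyl member's reaction energy in the gas phase amounts to -28.5 kcal/mol, the (methoxycarbonyl)methyl member's to -27.9 kcal/mol: a difference of 0.6 kcal/mol, too close to call. For the reaction energy in a conductor-like polarizable continuum model of acetonitrile the calculation returns -17.2 kcal/mol for the cyanomethyl member and -16.1 kcal/mol for the (methoxycarbonyl)methyl member, so that the cyanomethyl member lies 1.1 kcal/mol lower. The difference, the (methoxycarbonyl)methyl member's reaction energy less the cyanomethyl member's, is what a formal exchange would cost or give: the (methoxycarbonyl)methyl member's reaction forwards together with the cyanomethyl member's backwards. On going from the gas phase to the conductor-like model of acetonitrile the reaction energy of the cyanomethyl member shifts by +11.3 kcal/mol, the one of the (methoxycarbonyl)methyl member by +11.8 kcal/mol; with its sign, the difference is +0.6 kcal/mol before and +1.1 kcal/mol after the change, 0.5 kcal/mol apart. The count for this class covers 151 pairs built from 125 reactions: 0.5 kcal/mol is the median size of a difference's change, 10.8 kcal/mol that of a reaction energy's shift; in eight pairs out of ten the change is 1.1 kcal/mol or less; a lower member is named in the gas phase in 95 pairs; in the conductor-like model of acetonitrile that member stays lower in 91, gives way in none, and the call is too close in 4; this pair is one of the pairs counted for the class. If a pair is a new one of this class, take the difference as it stands in the gas phase and use that value in the conductor-like model of acetonitrile: eight pairs out of ten stay within 1.1 kcal/mol; in 91 of the 95 ranked pairs the lower member stays the same; a difference changes by 0.5 kcal/mol in the median, a reaction energy on its own shifts by 10.8 kcal/mol: at least twice as much; whether the continuum model is right in itself, these counts do not say. Held against that rule, this pair's difference changes by 0.5 kcal/mol, within the rule's 1.1 kcal/mol; the call is too close in the gas phase; in the conductor-like model of acetonitrile the lower reaction energy belongs to the cyanomethyl member.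

How often such an estimate holds was counted on some computed cases of the class; for further cases it may hold less often.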